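In `CC(C)[C:3](C)=[C:2]=O.FC(F)[CH:5]=[O:8]>>CC(C)[C@:3]1(C)[C:2](=O)[O:8][C@H:5]1C(F)F` two bonds have to be made, C3-C5 and C2-O8, while C3-C2 drops to a single bond and C5-O8 drops to a single bond. The molecule that brings C3 and C2 is a ketene, an open chain in which C2 stands between C3 and its own oxygen atom, with a double bond to each. C3, the end carbon of this unit, carries a methyl group and an isopropyl group, the latter joined through its central carbon. The other molecule is difluoroacetaldehyde, also an open chain. C5 is its carbonyl carbon and O8 its carbonyl oxygen, and C5 carries one hydrogen atom and a difluoromethyl group. The product holds one new ring of four atoms, three of them carbon and one oxygen. C2 is now the carbonyl carbon of a cyclic ester, with O8 as the ester oxygen in the ring. C3 and C5 are now saturated ring carbons, each a stereocentre drawn with a defined configuration.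

The numbers of 43 reactions of our own computing, each, as drawn, a [2+2] cycloaddition of a ketene with a carbonyl compound to a beta-lactone, stand together on a card (a summary in numbers, counted over reactions of one class) of this reaction's class; these reactions all pair dichloroketene, or a ketene with a methyl group and a further group on its end carbon, with an aliphatic aldehyde. Measured from the separated molecules, every barrier here is an electronic energy at ωB97M-V/def2-TZVP//B3LYP-D3(BJ)/def2-SVP in the gas phase. Half of the card's barriers lie under 20.5 kcal/mol, half over it; the middle eight tenths reach from 14.8 kcal/mol to 26.1 kcal/mol. As an estimate for a member left out, the median of the others has a mean absolute error of 3.4 kcal/mol; for 37% of the members it lies within two kcal/mol. Without this reaction in the count the card's median, its estimate, is 20.3 kcal/mol. 21.6 kcal/mol is the barrier from this reaction's own calculation. The range of eight in ten of the card's barriers has this one inside it. The estimate is 1.3 kcal/mol too low; this miss is smaller than the card's mean error, 3.4 kcal/mol. At the saddle point, for C3-C5 the card's middle eight tenths run from 2.11 Å to 2.60 Å, the card's estimate is 2.39 Å, the calculated length 2.08 Å; for C2-O8 the card's middle eight tenths run from 1.58 Å to 2.08 Å, the card's estimate is 1.86 Å, the calculated length 2.08 Å.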